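`Cc1ccc(S(=O)(=O)N2C=CNC(=O)[C@H]2CC(=O)[NH:10][C@@H:7]2[C:3]([CH3:1])([CH3:4])[CH2:6][N:8]([CH:2]3CCC3)[CH2:9][CH2:5]2)cc1`

A benzene ring bearing a methyl group is joined through a sulfonyl group to a nitrogen of a pyrazinone ring, which holds a carbon-carbon double bond, a ring amide and a ring carbon next to the sulfonylated nitrogen. That ring carbon carries a methylene and then an amide carbonyl, whose nitrogen N10 is bonded to C7 of a piperidine ring; at the far end of this ring, N8 holds a cyclobutane ring through its carbon C2. `Cc1ccc(S(=O)(=O)N2C=CNC(=O)[C@H]2CC(=O)[NH:10][C@@H:7]2[C:3]([CH3:1])([CH3:4])[CH2:6][N:8]([CH:2]3CCC3)[CH2:9][CH2:5]2)cc1`

The motion is a piperidine ring moving out of its chair. The ring runs C5-C9-N8-C6-C3-C7, and C7 closes it by its bond to C5. Its quaternary carbon C3 carries the methyl groups C1 and C4 and stands directly beside C7, the carbon that holds the amide nitrogen, while the cyclobutane ring sits across the ring on N8. The structures and energies were produced by a neural network potential, OrbMol v2. The drawing fixes the connections and the configuration at C7, and it leaves the shape of the ring open.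

Which chair does the path leave, and where do the groups on N8, C3 and C7 point in it? The chair is the one in which C2 on N8 is equatorial, C1 on C3 is equatorial, C4 on C3 is axial and N10 on C7 is axial. The path starts from this chair, which need not be the lower one. What shape does the ring reach at the end of the step? The two minima are a chair and a twist-boat. How much pucker remains at the top of the path? The total pucker of the ring reads 0.57 Å at the saddle point, against 0.57 Å in the chair and 0.68 Å in the twist-boat. The potential aims to copy ωB97M-V with def2-TZVPD. Does N8 keep its pyramidal shape along the way? In the chair the angle sum at N8 is about 330°, at the transition state 349°, in the twist-boat about 345°.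

The zero is the starting form, with gas-phase electronic energy. The ring climbs to the saddle point over a 12.0 kcal/mol barrier. The path started from a single starting conformer. Counted from the start, the final form is 9.6 kcal/mol higher, and the twist-boat sits behind a barrier of 2.4 kcal/mol for the way back. The inverted chair lies beyond this step and was not computed.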